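Let us start with what sits on the reacting atoms in `[CH2:6]=[NH+:9][CH2-:4].C[CH:5]=[CH2:3]>>C[C@H:5]1[CH2:4][NH:9][CH2:6][CH2:3]1`. On the alkene, C5 carries the methyl group and C3 is a bare methylene end. In the other partner, C6 is double-bonded to N9, N9 carries a hydrogen and the formal positive charge, and C4 is a methylene end with the formal negative charge. Two bonds must form, C6-C3 and C4-C5, and the product is a ring of five atoms with the methyl group on C5. C6-N9 and C3-C5 each drop to a single bond. As drawn, from left to right, this step is a 1,3-dipolar cycloaddition of an azomethine ylide to an alkene. The path on our board is the exo one.

What would we say with only these drawings in hand? The forecaster reasoned that the highest occupied orbital of the ylide should lie very high. One would expect donation from the ylide to the alkene to be the controlling interaction. The forecaster thought that the methyl group would raise the empty orbital of the alkene slightly, and that it would add a small resistance at the forming C4-C5 bond. The forecaster expected a concerted and nearly synchronous step. For the overall energy, the forecaster argued that two pi bonds would give way to two new carbon-carbon sigma bonds. It concluded that the loss of the weak, charge-separated ylide should make the step exothermic.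

Now we need a convention for the board: unless something else is named, barriers are counted from the separated molecules and given in electronic energy, in the gas phase, at ωB97M-V/def2-TZVP//B3LYP-D3(BJ)/def2-SVP. How high is the saddle point? The calculation finds a 1.5 kcal/mol barrier above the separated molecules, in electronic energy at ωB97M-V/def2-TZVP//B3LYP-D3(BJ)/def2-SVP in the gas phase. The blind forecast of 12.0 kcal/mol for the barrier in electronic energy above the separated molecules at ωB97M-V/def2-TZVP//B3LYP-D3(BJ)/def2-SVP in the gas phase came out 10.5 kcal/mol too high. A second starting point is available, and from it the same saddle point stands at a 4.1 kcal/mol barrier above the complex of the two partners, in electronic energy at ωB97M-V/def2-TZVP//B3LYP-D3(BJ)/def2-SVP in the gas phase.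

Let us now walk through the kinds of energy. Zero-point energy is the energy that the vibrations of a molecule keep even in their lowest state. With that term in the count, we write a 3.6 kcal/mol barrier above the separated molecules, in electronic energy with zero-point energy at ωB97M-V/def2-TZVP//B3LYP-D3(BJ)/def2-SVP in the gas phase. Enthalpy comes next, and there we have a 2.6 kcal/mol barrier above the separated molecules, in enthalpy at ωB97M-V/def2-TZVP//B3LYP-D3(BJ)/def2-SVP in the gas phase. For free energy, the calculation has a 14.9 kcal/mol barrier above the separated molecules, in free energy (harmonic, 1 atm) at ωB97M-V/def2-TZVP//B3LYP-D3(BJ)/def2-SVP in the gas phase. The low modes get their own treatment in a 15.1 kcal/mol barrier above the separated molecules, in free energy (low modes after Grimme, 1 atm) at ωB97M-V/def2-TZVP//B3LYP-D3(BJ)/def2-SVP in the gas phase. Changing the standard state, we write a 13.0 kcal/mol barrier above the separated molecules, in free energy (harmonic, 1 M) at ωB97M-V/def2-TZVP//B3LYP-D3(BJ)/def2-SVP in the gas phase. With the low modes and the standard state both treated this way, we reach a 13.2 kcal/mol barrier above the separated molecules, in free energy (low modes after Grimme, 1 M) at ωB97M-V/def2-TZVP//B3LYP-D3(BJ)/def2-SVP in the gas phase.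

Where does the step lead? We start with a reaction energy of -61.9 kcal/mol between the minima at the two ends of the path, in electronic energy at B3LYP-D3(BJ)/def2-SVP in the gas phase. The same two ends also carry a reaction energy of -69.4 kcal/mol between the minima at the two ends of the path, in electronic energy at ωB97M-V/def2-TZVP//B3LYP-D3(BJ)/def2-SVP in the gas phase. For the two sides apart, we write a reaction energy of -72.0 kcal/mol between the separate, relaxed molecules of the two sides, in electronic energy at ωB97M-V/def2-TZVP//B3LYP-D3(BJ)/def2-SVP in the gas phase. The blind forecast of -62.0 kcal/mol for the reaction energy in electronic energy between the separate, relaxed molecules of the two sides at ωB97M-V/def2-TZVP//B3LYP-D3(BJ)/def2-SVP in the gas phase came out 10.0 kcal/mol too high.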